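Start with what sits on the reacting atoms in `FC(F)(F)[C:1]#[N+:8][O-:2].CO[C@@H](C)[CH:9]=[O:5]>>CO[C@@H](C)[C@H:9]1[O:2][N:8]=[C:1](C(F)(F)F)[O:5]1`. The step drawn here, read from left to right, is a 1,3-dipolar cycloaddition of a nitrile oxide to a carbonyl group. On the left, C1 is the carbon of the nitrile oxide, and a trifluoromethyl group is attached directly to it. That group is the only substituent on C1: its other neighbour is N8, joined to it by a triple bond. N8 bears the formal positive charge. O2, bonded to N8, bears the formal negative charge and has no other neighbour. The second partner is an aldehyde. C9 is its carbonyl carbon, and it holds one hydrogen, a double bond to O5, and a bond to a neighbouring stereocentre. That neighbouring carbon carries a methoxy group, a methyl group and a hydrogen. The methoxy group therefore stands on the carbon next to C9, and neither it nor the methyl group takes part in the bond changes.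

Now for the bonds. Two bonds form: C1-O5 joins the nitrile oxide carbon to the aldehyde oxygen, and O2-C9 joins the nitrile oxide oxygen to the aldehyde carbon. O5-C9 drops to a single bond. C1-N8 is drawn as a triple bond on the left and as a double bond on the right. No bond in the drawing breaks, and the product is drawn with no formal charges. At the saddle point, C1, O5, C9, O2 and N8 form a ring of five atoms.

The drawn product is a single ring, and going round it gives C9, O2, N8, C1, O5 and back to C9, so it holds two carbons, two oxygens and one nitrogen. In that ring, C1 still carries the trifluoromethyl group, with a double bond to N8 and a single bond to O5. C9 keeps its hydrogen and its side chain, with the methoxy-bearing stereocentre still next to it, and is singly bonded to both ring oxygens. C9 is drawn with a defined configuration, so the product as drawn has two stereocentres.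

At B3LYP-D3(BJ)/def2-SVP in the gas phase: electronic energies, counted from the complex of the two partners; a bond's progress is the share made of its change in Wiberg bond order between the path's two ends. 18.7 kcal/mol up to the saddle point, -29.0 kcal/mol from end to end of the path. At the saddle point C1-O5 measures 1.91 Å (bond order 0.34) and O2-C9 measures 2.27 Å (bond order 0.26). The 50 steps of its class, computed alike, have a median of 30% for how far the two forming bonds have come at the saddle point, and eight of ten lie between 27% and 31%; here it is 30% on the mean: this step lies at that median. Of these steps the half with a reaction energy of -28.4 kcal/mol or under has its saddle points at a median of 29%, the other half at 31%: in this class the bonds have come less far at the saddle points of the more downhill steps; this step is of the more downhill half. From class to class: of the 154 classes computed alike, the third whose median reaction energies are the most downhill (-108.0 kcal/mol to -35.0 kcal/mol) has its classes' saddle points at a median of 26%, the middle third 39%, the third at the uphill end (-10.0 kcal/mol to +38.3 kcal/mol) 51%; this step's class, at -28.4 kcal/mol, is of the middle third; for related steps textbooks know this direction, the more downhill the earlier the saddle point, as the Hammond postulate. On a next step of this step's class allow for 3 points to either side of the class's median: eight of ten or more of its steps lie within that; less far the more downhill that next step is. B3LYP-D3(BJ)/def2-SVP puts this step's reaction energy too high: on the same geometries ωB97M-V/def2-TZVP gives -38.8 kcal/mol. At ωB97M-V/def2-TZVP the median reaction energy for this step's class would be about -38 kcal/mol in place of -28.4 kcal/mol.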